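`C[C@@:5]1([CH:3]=O)[CH:2]=[CH:7][CH:9]=[C:1]1C1CCCC1>>C[C:5]1=[CH:2][CH:7]=[CH:9][C@:1]1(C1CCCC1)[CH:3]=O` is the cyclopentyl member, and `C[C@:5]1([CH:3]=O)[CH:2]=[CH:7][CH:9]=[C:1]1c1ccc(Cl)cc1>>C[C:5]1=[CH:2][CH:7]=[CH:9][C@@:1]1(c1ccc(Cl)cc1)[CH:3]=O` is the 4-chlorophenyl member. The two reactions drawn here belong to one class: read from left to right, each is a [1,5]-sigmatropic shift of an acyl group around a cyclopentadiene ring.

What stays the same in both reactions is the ring and every bond change on it. Each reactant is a cyclopentadiene whose one saturated ring atom, C5, carries a methyl group and a formyl group, with C3 as the formyl carbon. The five-membered ring runs C5, C2, C7, C9, C1 and back to C5, and C2, C7 and C9 each carry one hydrogen. In both members, C3-C1 forms and C3-C5 breaks in the same step, and the formyl group ends on C1, the ring neighbour of C5. Around the ring, C5-C2 rises to a double bond and C9-C7 rises to a double bond, while C1-C9 drops to a single bond and C7-C2 drops to a single bond. The methyl group stays on C5.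

The one group changed from one member to the other is the substituent on C1: a saturated five-membered carbon ring in the cyclopentyl member, and a benzene ring with a chlorine atom opposite the point of attachment in the 4-chlorophenyl member. This group sits directly on the reacting atom C1, and it stays there. Each product is a cyclopentadiene whose saturated ring atom is now C1, carrying the formyl group and the varied group, with the methyl group on the doubly bonded ring atom C5.

Both kinds of energy rest on the geometries computed at B3LYP-D3(BJ)/def2-SVP, and the harmonic frequencies are computed there too; the two barriers have one kind of zero: the reactant at its lowest located minimum; at 1.0 kcal/mol or less a gap counts as too close to call; the numbers compared are barriers at B3LYP-D3(BJ)/def2-SVP in the gas phase; a free energy here means 298.15 K and an ideal gas at 1 atm for every molecule. For the cyclopentyl member the barrier in electronic energy is 13.8 kcal/mol, for the 4-chlorophenyl member it is 17.0 kcal/mol: the two lie 3.2 kcal/mol apart, and the cyclopentyl member has the lower barrier. The barriers in free energy are 13.5 kcal/mol for the cyclopentyl member and 16.9 kcal/mol for the 4-chlorophenyl member; the cyclopentyl member's is the lower by 3.4 kcal/mol. The change from electronic energy to free energy moves the cyclopentyl member's barrier by -0.3 kcal/mol and the 4-chlorophenyl member's by -0.1 kcal/mol; the gap, the 4-chlorophenyl member's barrier less the cyclopentyl member's, goes from +3.2 kcal/mol to +3.4 kcal/mol: a move of 0.2 kcal/mol. Over 155 counted pairs, made of 129 reactions of this class, the same change of the kind of energy moves a barrier by 0.6 kcal/mol in the median and a pair's gap by 0.5 kcal/mol, sizes without sign; eight of ten gaps move by 1.0 kcal/mol or less; 65 of the pairs have a gap that is called in electronic energy: in free energy the order is kept in 55 of these, turned round in none and too close to call in 10; this pair is one of those counted. For a further pair of this class, the gap in free energy is usually found within 1.0 kcal/mol of the gap in electronic energy; a single barrier moves further, though by less than twice as much: 0.6 kcal/mol in the median against 0.5 kcal/mol; these numbers leave aside how near the harmonic treatment comes to the truth. This pair's gap moves by 0.2 kcal/mol, within the 1.0 kcal/mol that eight of ten keep; and the order stands: the lower barrier is the cyclopentyl member's in electronic energy and in free energy.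

How often such an estimate holds was counted on some computed cases of the class; for further cases it may hold less often.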